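Student: From the drawn structures alone, how high a barrier and what kind of saddle point does one arrive at for this fragmentation, and what does the calculation give?

Begin with what the forecaster could see, and what stayed hidden. It saw the drawn reaction, `COC(O)N[CH2:3][CH2:5][NH2:7]>>[NH2+:7]=[CH-:5].COC(O)N[CH3:3]`, the list of bonds that change, and the setting of the calculation. It saw no length, no bond order and no energy. The drawing itself can be read by anyone. In the reactant `COC(O)N[CH2:3][CH2:5][NH2:7]`, C3 is a methylene carbon bonded to C5, and C5 carries H5 and the amino nitrogen N7. On the product side stand two molecules, `[CH-:5]=[NH2+:7]` and `[CH3:3]NC(O)OC`. Between the two drawings C3-C5 breaks, C5-H5 breaks and C3-H5 forms. The reacting atoms C3, C5 and H5 make a ring of three atoms at the transition state.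

Now the reasoning. The forecaster reasoned that a carbon-carbon bond is given up while one carbon-hydrogen bond is only exchanged for another, and that a divalent carbon is created at C5. It reasoned that the lone pair of N7 should stabilise this carbon, so the products were expected to cost much energy but not as much as an unstabilised carbene would. The forecaster argued that the same stabilisation would make the back reaction, an insertion into a carbon-hydrogen bond, reluctant. Its barrier was expected to be the cost of the products plus that reverse barrier. The forecaster concluded that a step costing this much should have a transition state resembling the products. H5 was expected to bridge the two carbons, closer to C3 than to C5, with the contact to C3 stretched beyond a normal carbon-hydrogen bond.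

The RGD1 data set reports no path followed from this saddle point at a DFT level; it assigned the saddle point to this reaction with a trained classifier. The saddle point and the energies are the set's: electronic energies at B3LYP-D3/TZVP in the gas phase, each side as the set optimised it, each molecule on its own. Ours, at B3LYP-D3(BJ)/def2-SVP on the set's geometries, are the bond orders (Wiberg, IAO basis) and the IAO charges.

Take the geometry of the three-membered ring before anything else. The optimised saddle point has C3-H5 at 1.51 Å at the transition state. For this forming bond, the forecast of 1.25 Å for C3-H5 was 0.26 Å too short. The bond that H5 gives up comes next, and the same structure shows C5-H5 at 1.19 Å. Here the forecast of 1.45 Å for C5-H5 was 0.26 Å too long. The third side of the ring is the carbon-carbon bond, found with C3-C5 at 2.38 Å and a C3-C5 bond order of 0.48.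

Then the energies. Between reactant and products the calculation finds a 53.9 kcal/mol reaction energy. The way back has a reverse barrier of 20.0 kcal/mol above the separate products. In the forward direction the saddle point means a 73.9 kcal/mol barrier above the reactant. On that height: the blind forecast of 95.0 kcal/mol for the barrier was 21.1 kcal/mol too high.

What remains is how far the bonds have come. In shares of bond order, C3-H5 stands at 28% of its change in bond order at the transition state, and C3-C5 stands at 51% of its change in bond order. Averaged, the three forming and breaking bonds have made 36% of their change in bond order on average. The blind forecast that the transition state would be late does not hold: this is an early transition state.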